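The ethyl member: `CC/[N:1]=[CH:7]/[CH:2]=[C:5](/C)[O:4][SiH:3](C)C>>CC[N:1](/[CH:7]=[CH:2]\[C:5](C)=[O:4])[SiH:3](C)C`

The trifluoromethyl member: `C/[C:5](=[CH:2]/[CH:7]=[N:1]/C(F)(F)F)[O:4][SiH:3](C)C>>C[C:5](/[CH:2]=[CH:7]\[N:1](C(F)(F)F)[SiH:3](C)C)=[O:4]`

Read from left to right, both reactions drawn here are of one class: each is a 1,5-shift of a silyl group from oxygen to nitrogen.

Same in both: the chain of five atoms N1, C7, C2, C5, O4, and everything on O4. Each reactant is an open-chain molecule with an imine at the N1-C7 end and a silyl enol ether at the C5-O4 end. C5 carries a methyl group. O4 carries the silyl group, with Si3 bearing one hydrogen and two methyl groups. Bonds, for both reactions at once: N1-Si3 forms and O4-Si3 breaks. Along the chain, N1-C7 drops to a single bond, C2-C5 drops to a single bond, C7-C2 rises to a double bond and C5-O4 rises to a double bond. The one changed group is the substituent on N1: ethyl in the ethyl member, trifluoromethyl in the trifluoromethyl member. Note for later: it sits directly on a reacting atom, the very atom that takes up the new bond to Si3, attached through its own carbon, and it stays on N1 throughout. Each product has N1 bearing that group, Si3 and C7, and a methyl ketone at C5.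

All barriers here are electronic energies in the gas phase; at 1.0 kcal/mol or less a gap counts as too close to call; each structure is the one optimised at B3LYP-D3(BJ)/def2-SVP, whatever the level of its energy; both members' barriers are counted from the reactant at its lowest located minimum.

At M06-2X/def2-TZVP one finds a barrier of 3.3 kcal/mol for the ethyl member and of 9.7 kcal/mol for the trifluoromethyl member: the ethyl member has the lower one, by 6.4 kcal/mol.

The barriers at ωB97M-V/def2-TZVP are 2.5 kcal/mol for the ethyl member and 8.5 kcal/mol for the trifluoromethyl member; the ethyl member's is the lower by 6.0 kcal/mol.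

Going from M06-2X/def2-TZVP to ωB97M-V/def2-TZVP, the barrier of the ethyl member moves by -0.8 kcal/mol, that of the trifluoromethyl member by -1.2 kcal/mol; the gap between the two, counted as the trifluoromethyl member's barrier less the ethyl member's, changes from +6.4 kcal/mol to +6.0 kcal/mol, by 0.4 kcal/mol.

With 72 pairs of 62 reactions of this class counted, the same change of level moves a barrier by 1.3 kcal/mol in the median and a pair's gap by 0.4 kcal/mol, sizes without sign; eight of ten gaps move by 0.7 kcal/mol or less; where the gap is called at M06-2X/def2-TZVP, in 51 pairs, the order holds at ωB97M-V/def2-TZVP in 50, turns in none and is too close to call in 1; the count holds this pair too.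

Turning to a further pair of the class, the gap at ωB97M-V/def2-TZVP is estimated as the gap at M06-2X/def2-TZVP, plus or minus 0.7 kcal/mol in eight cases of ten; against a gap's 0.4 kcal/mol, a barrier's own median move is 1.3 kcal/mol: twice as much or more; how true either level is lies outside these numbers.

Worked on this pair: a move of 0.4 kcal/mol, within the 0.7 kcal/mol that eight of ten keep; the pair's order holds: the ethyl member has the lower barrier at M06-2X/def2-TZVP and at ωB97M-V/def2-TZVP.

How often such an estimate holds was counted on some computed cases of the class; for further cases it may hold less often.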